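As drawn, `Br[C:9]#[N+:2][O-:7]` is a chain of three reacting atoms: C9 bears the bromine, N2 carries the formal positive charge and O7 the negative one. Its partner, `CC(C)C(=O)[CH:8]=[CH2:5]`, offers a terminal alkene; C5 is the unsubstituted methylene end, and C8 sits next to the carbonyl carbon of an isopropyl ketone. The product `CC(C)C(=O)[C@@H:8]1[O:7][N:2]=[C:9](Br)[CH2:5]1` is a five-membered ring. Two bonds form: C9-C5 is a new bond, and O7-C8 closes the ring. The C9-N2 triple bond drops to a double bond, and C5-C8 drops to a single bond. At the saddle point the reacting atoms make up a ring of five atoms, and the ketone's carbonyl group is s-cis to the reacting C5-C8 double bond.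

How high does this one saddle point lie, and how far does the answer depend on what is being counted? A convention has to be fixed at the outset: the level is ωB97M-V/def2-TZVP//B3LYP-D3(BJ)/def2-SVP in the gas phase and the energies are given in electronic energy, unless something else is named; a barrier is counted from the separated molecules. On these terms the calculation finds a 6.0 kcal/mol barrier in electronic energy above the separated molecules at ωB97M-V/def2-TZVP//B3LYP-D3(BJ)/def2-SVP in the gas phase.

The kind of energy is varied next. Zero-point energy is the vibrational energy that a molecule keeps even in its lowest quantum state. With it included, the result is a 6.8 kcal/mol barrier in electronic energy with zero-point energy above the separated molecules at ωB97M-V/def2-TZVP//B3LYP-D3(BJ)/def2-SVP in the gas phase. The thermal step beyond that yields a 6.1 kcal/mol barrier in enthalpy above the separated molecules at ωB97M-V/def2-TZVP//B3LYP-D3(BJ)/def2-SVP in the gas phase. What does the passage to free energy do? For this pair of molecules, going from electronic energy to free energy (harmonic, 1 atm) at B3LYP-D3(BJ)/def2-SVP in the gas phase raises the barrier, counted from the separated molecules, by 12.4 kcal/mol. The corresponding value is an 18.5 kcal/mol barrier in free energy (harmonic, 1 atm) above the separated molecules at ωB97M-V/def2-TZVP//B3LYP-D3(BJ)/def2-SVP in the gas phase. Treating the low modes differently, the computed figure is a 19.0 kcal/mol barrier in free energy (low modes after Grimme, 1 atm) above the separated molecules at ωB97M-V/def2-TZVP//B3LYP-D3(BJ)/def2-SVP in the gas phase. The standard state remains to be chosen, and with the same treatment of the low modes the other choice leaves a 17.1 kcal/mol barrier in free energy (low modes after Grimme, 1 M) above the separated molecules at ωB97M-V/def2-TZVP//B3LYP-D3(BJ)/def2-SVP in the gas phase.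

The level of theory is a separate matter, examined with the structures held fixed. Side by side, on the geometries optimised at B3LYP-D3(BJ)/def2-SVP, the saddle point's and those of the minima on both sides, the barrier in electronic energy above the separated molecules in the gas phase comes to 1.2 kcal/mol at B3LYP-D3(BJ)/def2-SVP, 5.6 kcal/mol at B3LYP/6-31G(d), 4.9 kcal/mol at M06-2X/6-31G(d) and 6.0 kcal/mol at ωB97M-V/def2-TZVP. Against the geometry's own level, in electronic energy in the gas phase, the change from B3LYP-D3(BJ)/def2-SVP to B3LYP/6-31G(d)//B3LYP-D3(BJ)/def2-SVP raises the barrier, counted from the separated molecules, by 4.5 kcal/mol. Likewise, in electronic energy in the gas phase, the change from B3LYP-D3(BJ)/def2-SVP to M06-2X/6-31G(d)//B3LYP-D3(BJ)/def2-SVP raises the barrier, counted from the separated molecules, by 3.8 kcal/mol. These entries are alternative descriptions of one saddle point, and nothing in them ranks one description over another.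

Which figure is then to be quoted for two molecules meeting at a defined concentration? Under the harmonic treatment the cycloaddition of `[O-][N+]#CBr` to `C=CC(=O)C(C)C` has a 16.6 kcal/mol barrier in free energy (harmonic, 1 M) above the separated molecules at ωB97M-V/def2-TZVP//B3LYP-D3(BJ)/def2-SVP in the gas phase.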